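Start at the reactant end of the path, where no bond has yet started to change, and accept only what the drawing shows. The step as drawn is `CS[C:2](=[S:5])[O:4][c:6]1ccc(C#N)cc1>>CS[C:2]([S:5][c:6]1ccc(C#N)cc1)=[O:4]`. The step drawn here, read from left to right, is a 1,3 shift of an aryl group from oxygen to sulfur in O-aryl thiono compounds.

Read the left side atom by atom. C2 carries a methylthio group, a double bond to S5 and a single bond to O4. O4 links C2 to C6, a carbon of a six-membered ring, and the cyano group stands on the ring carbon opposite C6. S5 has one neighbour here, C2, and O4 has two, C2 and C6.

Now read the right side with the same suspicion. S5 has two neighbours, C2 and C6, and O4 is bonded to C2 alone. The sulfur of the methylthio group stays outside all of this, and so does the cyano group. The drawing therefore demands this much: C6-S5 forms and C6-O4 breaks, while O4-C2 rises to a double bond and C2-S5 drops to a single bond.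

A drawn arrow joins two ends and leaves the way between them open. Anything further has to come from the calculation. Here energies are given in electronic energy at B3LYP-D3(BJ)/def2-SVP in the gas phase and a barrier is counted from the minimum at the reactant end of the path, unless something else is named. Throughout, by bond order is meant the Wiberg bond order in the IAO basis.

Take C6, the atom that changes its partner. How far does it stand from S5 and from O4 near the start of the stretch in which the bonds change? The point at 3% of the stretch of the path in which the bonds change has an electronic energy at B3LYP-D3(BJ)/def2-SVP in the gas phase of 15.0 kcal/mol above the minimum at the reactant end of the path, with 2.59 Å for C6-S5 (bond order 0.07), 1.45 Å for C6-O4 (0.90).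

The summit needs checking on its own terms. Where on the path does the transition state lie? 48% of the stretch of the path in which the bonds change lies before the transition state. And is a place on the path the same thing as the progress of the bonds? Judged by how far the bond changes have come at the transition state, 53% on average (under 40% early, over 60% late), the transition state is central; the per cent of the stretch says where it lies on the way, which is another measure. The path has a single stage.

How high is that transition state? The climb comes out as a 38.1 kcal/mol barrier at B3LYP-D3(BJ)/def2-SVP in the gas phase, in electronic energy, above the minimum at the reactant end of the path. Beside it stands a 39.1 kcal/mol barrier at ωB97M-V/def2-TZVP//B3LYP-D3(BJ)/def2-SVP in the gas phase, in electronic energy, above the minimum at the reactant end of the path.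

Back to C6, the atom to watch. What has become of its distances to S5 and O4 near the close of the stretch? The point at 99% of the stretch of the path in which the bonds change has an electronic energy at B3LYP-D3(BJ)/def2-SVP in the gas phase of 9.3 kcal/mol above the minimum at the reactant end of the path, with 1.93 Å for C6-S5 (bond order 0.95), 2.28 Å for C6-O4 (0.03). Yet at 99% of that stretch the path is not yet at its end: the energy there lies 22.7 kcal/mol above the minimum at the product end of the path. The step as a whole comes out with a -13.4 kcal/mol reaction energy at B3LYP-D3(BJ)/def2-SVP in the gas phase, in electronic energy, between the minima at the two ends of the path.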